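`COC(=O)[N-:5][N+:1](C)=[CH2:6].COCC[C:3]#[CH:8]>>COCC[C:3]1=[CH:8][CH2:6][N:1](C)[N:5]1C(=O)OC`

`COC(=O)[N-:5][N+:1](C)=[CH2:6].c1coc(C[C:3]#[CH:8])n1>>COC(=O)[N:5]1[N:1](C)[CH2:6][CH:8]=[C:3]1Cc1ncco1`

One class holds both reactions shown: taken from left to right as drawn, either one is a 1,3-dipolar cycloaddition of an azomethine imine to an alkyne.

The methoxymethyl member and the oxazol-2-yl member start from the same azomethine imine, `[CH2:6]=[N+:1](C)[N-:5]C(=O)OC`. Its chain runs C6, N1, N5: C6 is a methylene end double-bonded to N1, N1 carries a methyl group and the positive charge, and N5 carries the negative charge and a methoxycarbonyl group. Beside it on the left-hand side stands a terminal alkyne, with C3 as its inner carbon and C8 as the end carbon that bears hydrogen: `C#CCCOC` in the methoxymethyl member, `C#CCc1ncco1` in the oxazol-2-yl member.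

The right-hand side of each reaction is one neutral molecule, `COCC[C:3]1=[CH:8][CH2:6][N:1](C)[N:5]1C(=O)OC` and `COC(=O)[N:5]1[C:3](Cc2ncco2)=[CH:8][CH2:6][N:1]1C`, built on a five-membered ring of N1, N5, C3, C8 and C6. In both members two bonds form, C6-C8 and N5-C3. C6-N1 drops to a single bond, C8-C3 drops to a double bond, and the two formal charges are gone.

The one changed group is attached through a methylene that stands on C3 in both members. That methylene carries the methoxymethyl group in the one member and the oxazol-2-yl ring, joined through its carbon between nitrogen and oxygen, in the other. On both sides of each reaction, one atom lies between the changed group and C3. On the right-hand side, C3 is the ring carbon bonded to N5.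

Lower means further towards the negative; at 1.0 kcal/mol or less apart, two reaction energies are too close to call; neither the kind of energy nor the medium changes: each number is an electronic reaction energy in the gas phase; either member's reaction energy is a difference between the separate, relaxed molecules of the two sides: right-hand side less left-hand side; the four numbers rest on the structures optimised at B3LYP-D3(BJ)/def2-SVP.

At B3LYP-D3(BJ)/def2-SVP the methoxymethyl member shows a reaction energy of -68.9 kcal/mol, the oxazol-2-yl member one of -72.1 kcal/mol: the oxazol-2-yl member is lower in reaction energy by 3.2 kcal/mol.

The methoxymethyl member has a reaction energy of -66.8 kcal/mol at ωB97M-V/def2-TZVP, the oxazol-2-yl member one of -70.3 kcal/mol; the difference comes to 3.5 kcal/mol, and the lower value belongs to the oxazol-2-yl member.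

The oxazol-2-yl member's reaction energy less the methoxymethyl member's equals the energy of an exchange on paper, in which the oxazol-2-yl member's reaction runs forwards and the methoxymethyl member's backwards.

On going from B3LYP-D3(BJ)/def2-SVP to ωB97M-V/def2-TZVP the reaction energy of the methoxymethyl member shifts by +2.1 kcal/mol, the one of the oxazol-2-yl member by +1.8 kcal/mol: the difference goes from -3.2 kcal/mol to -3.5 kcal/mol, a change of 0.3 kcal/mol.

From 257 reactions of this class 263 pairs were formed and counted: this change of level shifts a reaction energy by 1.8 kcal/mol and the difference within a pair by 0.5 kcal/mol, median sizes; in eight pairs out of ten the difference changes by at most 0.9 kcal/mol; a lower member can be named at B3LYP-D3(BJ)/def2-SVP in 197 pairs: at ωB97M-V/def2-TZVP the same member is lower in 190, the other in none, and the call is too close in 7; this pair was itself counted for the class.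

On a further pair from this class, carry the difference at B3LYP-D3(BJ)/def2-SVP over unchanged; eight times out of ten the difference at ωB97M-V/def2-TZVP lies within 0.9 kcal/mol of that; in 190 of the 197 ranked pairs the lower member stays the same; single reaction energies are shifted at least twice as much, 1.8 kcal/mol against 0.5 kcal/mol in the median; the accuracy of either level is not what these counts test.

Held against that rule, this pair's difference changes by 0.3 kcal/mol, within the rule's 0.9 kcal/mol; at B3LYP-D3(BJ)/def2-SVP as at ωB97M-V/def2-TZVP, the lower reaction energy belongs to the oxazol-2-yl member.

How often such an estimate holds was counted on some computed cases of the class; for further cases it may hold less often.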